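The substrate `[N:2]1([CH2:5][C@H](CCC1)C(O)(C)C)c1ncnc(NC(c2ccc(Cl)cc2)(C)C)c1` holds a saturated six-membered ring with one nitrogen atom. That nitrogen, N2, carries a pyrimidine ring, and C5 is a ring methylene carbon bonded to N2 and to the ring stereocentre that bears a tertiary alcohol group. C5 carries two hydrogens, H5 among them. The pyrimidine ring also bears an amino nitrogen, linked to a carbon with two methyl groups and a chlorophenyl ring. In the phthalimide oxyl `c1c2c(ccc1)C([N:6]([O:3])C2=O)=O`, O3 sits on N6, and N6 stands between two carbonyl groups. The products are `c1(ncnc(NC(C)(C)c2ccc(Cl)cc2)c1)[N:2]1[CH:5][C@H](CCC1)C(O)(C)C` and `c12ccccc1C(=O)[N:6](C2=O)[OH:3]`. Comparing the two sides, the C5-H5 bond breaks and the H5-O3 bond forms. On the product side C5 bears one hydrogen and an unpaired electron, and O3 bears the former H5.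

The drawing shows a hydrogen atom transfer to the phthalimide N-oxyl radical.

Which distances describe the hydrogen between its two partners, C5 and O3? The calculated transition state has an H5-O3 distance of 1.34 Å and C5-H5 at 1.26 Å in the transition structure, set beside C5-H5 of length 1.09 Å at the reactant end and an H5-O3 distance of 0.99 Å at the product end of the path. The atoms flanking the transfer raise two further questions. What becomes of the N2-C5 distance, with N2 bonded to the carbon that gives up H5? What becomes of the N6-O3 distance, with N6 bonded to the oxygen that takes up H5? For the substrate side the computation shows an N2-C5 distance of 1.47 Å at the path's reactant end, an N2-C5 distance of 1.40 Å in the transition state and an N2-C5 distance of 1.38 Å at the product end. On the side of the phthalimide oxyl, the optimised geometries have an N6-O3 separation of 1.25 Å at the reactant end, an N6-O3 distance of 1.32 Å at the saddle and an N6-O3 distance of 1.36 Å in the path's last minimum.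

That leaves the energy. How high does the barrier lie, and where does the step end? Both geometries and energies were computed with a neural network potential, OrbMol v2. The potential imitates ωB97M-V with def2-TZVPD. Each electronic energy holds a correction from a small network trained on like steps at the potential's target DFT level. For the energies that come next, values are gas-phase free energy (1 atm, 298 K, low modes after Grimme), measured from the two partners' complex. The step has an activation barrier of 14.4 kcal/mol. For the step as a whole the computation yields a reaction energy that comes to 7.3 kcal/mol between the path's two minima, the products lying together as one complex. A single arrangement and conformer of the partners was followed, and a lower one may exist. The correction enters the electronic energy only, and the thermal terms are the potential's own.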